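Notes on this step, for later. Bonds to make and break, as drawn: `[CH2:9]=[N+:2]=[N-:4].O=[N+]([O-])/[CH:5]=[CH:6]/C1CC1>>O=[N+]([O-])[C@@H:5]1[N:4]=[N:2][CH2:9][C@H:6]1C1CC1`. C9-C6 forms and N4-C5 forms, so two bonds form and a ring closes. No bond breaks as drawn. C9-N2 drops to a single bond, and C6-C5 drops to a single bond. N2-N4 is drawn as a double bond on both sides of the arrow.

Now the partners. One is diazomethane, `[CH2:9]=[N+:2]=[N-:4]`: a three-atom chain of C9, N2 and N4, with a methylene end at C9, a formal plus on N2 and a formal minus on N4. The other is `O=[N+]([O-])/[CH:5]=[CH:6]/C1CC1`: C5 carries the nitro group, C6 carries the cyclopropyl group, and the two groups stand trans across C6-C5.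

Reading the connections off the labels: the methylene carbon C9 goes to C6, the carbon with the cyclopropyl group, and the terminal nitrogen N4 goes to C5, the carbon with the nitro group. In the drawn product, `O=[N+]([O-])[C@@H:5]1[N:4]=[N:2][CH2:9][C@H:6]1C1CC1`, the ring has five atoms, running C5, N4, N2, C9, C6 and back to C5, with the double bond between N4 and N2. The nitro group sits on the ring carbon next to N4, and the cyclopropyl group on the ring carbon next to C9. Both groups come through untouched.

At the saddle point the reacting atoms form a ring of five atoms: C9, N2, N4, C5 and C6.

No structure was relaxed in a solvent: each number there rests on single points at the gas-phase geometries and is set against the gas phase; energies are electronic, at B3LYP-D3(BJ)/def2-SVP, the barrier counted from the complex of the two partners; 0.5 kcal/mol or less counts as about the same. The calculation gives a barrier of 13.7 kcal/mol in the gas phase. In acetonitrile the conductor-like model lowers the barrier by 2.6 kcal/mol and SMD lowers it by 2.2 kcal/mol. In toluene the conductor-like model lowers the barrier by 1.3 kcal/mol and SMD lowers it by 0.8 kcal/mol. In the drawn product C5 and C6 are stereocentres with one hydrogen each, and C9 keeps its two hydrogens. In the conductor-like model the barrier comes out 1.3 kcal/mol lower in acetonitrile than in toluene. The charges are IAO charges. The labelled atoms are C9, the methylene carbon, N2 and N4, the two nitrogens of the diazo chain, and C5 and C6, the alkene carbons with the nitro and cyclopropyl groups; at them C9-C6 and N4-C5 form, C9-N2 and C6-C5 each drop to a single bond, and N2-N4 is drawn double on both sides. Signs aside, the labelled atoms bear 0.25 e less charge at the transition state than at the reactant end of the path. In every 100 steps computed alike whose labelled atoms bear over 0.10 e less charge, signs aside, at the transition state, acetonitrile in the conductor-like model lowers the barrier in 31, raises it in 33 and leaves it about the same in 36: this step belongs to the 31 with the lower barrier; in SMD acetonitrile lowers this step's barrier.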